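`C1N[C@H]1[C@H:3]1C[NH:5]1`

What do the two reactants share? Each is an aziridine in which the ring carbon C3 carries the hydrogen H3 and is bonded directly to the ring nitrogen N5. The reaction of the aziridin-2-yl member is `C1N[C@H]1[C@H:3]1C[NH:5]1>>C1N[C@H]1[C-:3]1C[NH2+:5]1`, and that of the methoxymethyl member is `COC[C@H:3]1C[NH:5]1>>COC[C-:3]1C[NH2+:5]1`. Between reactant and product, C3-H3 breaks and N5-H3 forms. As drawn, the product has a formal negative charge on C3 and a formal positive charge on N5.

What is changed? Only the group on C3, an atom that gives up a bond. In `C1N[C@H]1[C@H:3]1C[NH:5]1` that group is a second aziridine ring, joined through one of its carbon atoms, and this carbon has a ring nitrogen as neighbour. In `COC[C@H:3]1C[NH:5]1` it is a methylene group that bears a methoxy oxygen. In both, a heteroatom stands two bonds from C3.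

What would one expect from the structures alone? The forecaster reasoned that the barrier would depend on how well the group on C3 steadies the negative charge growing at C3 and the positive charge growing at N5. It thought that the ether oxygen should pull electron density a little more strongly. Against that, the forecaster argued that the attached ring carbon would also draw density from C3, and that the amine nitrogen should give the more stabilising contact with the new ammonium hydrogen. The forecaster judged that these effects would nearly cancel, and it expected the aziridin-2-yl member to have the lower barrier by a small gap.

How are the energies counted? Throughout, energies are given in electronic energy at ωB97X-D3/def2-TZVP in the gas phase, unless something else is named, and a barrier is counted from the reactant as the data set optimised it. The energies at ωB97X-D3/def2-TZVP are those of the data set of Grambow, Pattanaik and Green; the set checked for each saddle point that the motion of the imaginary mode fits the bonds that change and reports no path followed down from any of them; bond orders, charges and any energy named at B3LYP-D3(BJ)/def2-SVP are ours, on the data set's geometries.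

Which member has which barrier? The blind forecast that the aziridin-2-yl member would have the lower barrier does not hold: the barrier in electronic energy at ωB97X-D3/def2-TZVP in the gas phase (above the reactant as the data set optimised it) for the aziridin-2-yl member, 66.7 kcal/mol, is higher than that for the methoxymethyl member, 65.4 kcal/mol. Set side by side, the barrier in electronic energy at ωB97X-D3/def2-TZVP in the gas phase (above the reactant as the data set optimised it) of the methoxymethyl member lies 1.3 kcal/mol below that of the aziridin-2-yl member. As to the size of the gap, the blind forecast of 2.0 kcal/mol for the gap by which the aziridin-2-yl member would lie below the other, both barriers taken in electronic energy at ωB97X-D3/def2-TZVP in the gas phase (above the reactant as the data set optimised it), came out 3.3 kcal/mol too large.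

What do the two saddle points look like? For what comes next, by bond order is meant the Wiberg bond order in the IAO basis, by charge the IAO charge, at B3LYP-D3(BJ)/def2-SVP on the data set's geometries. On the position of the saddle point between the two sides, the transition state is central in both members. For the two changing bonds and the three reacting atoms, the calculation finds that the two members are about the same in the share of its change in bond order that N5-H3 has made, the share of its change in bond order that C3-H3 has made, the charge on C3, the charge on H3 and the charge on N5, all at the transition state.

Where does the product side lie in energy? The reaction energy in electronic energy at ωB97X-D3/def2-TZVP in the gas phase (between the two sides as the data set optimised them) for the aziridin-2-yl member, 48.3 kcal/mol, and that for the methoxymethyl member, 48.0 kcal/mol, are about the same.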